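Let us start with what the forecaster could see, and what it could not. It had the drawn structures, the list of bonds that change, the chair shape that was asked about, and nothing else: no energy, no length, no bond order. You have the same view for the moment, so look at `C[C:7]([O:3][C@@H:6](CO)[CH:1]=[CH2:8])=[CH2:4]` with me. O3 links two carbons. On one side stands C7, which carries a methyl group and a double bond to the methylene C4. On the other side stands C6, which bears a hydroxymethyl group and the vinyl unit made of C1 and C8. Count along the chain from C4 through C7, O3, C6 and C1 to C8 and you have six atoms.

What must happen to reach `C[C:7](=[O:3])[CH2:4][CH2:8]/[CH:1]=[CH:6]\CO`? C4-C8 forms and O3-C6 breaks. C7-O3 rises to a double bond, and so a ketone appears. C6-C1 rises to a double bond as well. C4-C7 drops to a single bond, and C1-C8 drops to a single bond.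

How did the forecast run from there? The forecaster pictured one pericyclic shift of all six atoms through the chair. It reasoned that the cis alkene of the product puts the hydroxymethyl group on C6 pseudoaxial, and it thought that this would add something to the cost. The methyl group on C7 was thought to help by supporting the developing carbonyl, and the lone pairs on O3 were expected to loosen the breaking bond. The forecaster concluded that the barrier should be that of an ordinary uncatalysed shift of this kind, perhaps somewhat raised. On geometry, it expected the carbon-oxygen bond to be stretched beyond its normal length while the new carbon-carbon bond would still be long. The forecaster judged both bonds to be roughly midway between their two ends, so it expected a central transition state.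

Now to the optimised saddle point, bond by bond. Where does the breaking bond stand? It starts with O3-C6 measuring 1.44 Å at the reactant end of the path, and the saddle point shows O3-C6 measuring 1.94 Å at the transition state. On this length, the forecast of 1.95 Å for O3-C6 came out 0.01 Å too long, which counts as a hit. And the forming bond? The calculation finds C4-C8 measuring 2.44 Å, on the way to C4-C8 measuring 1.56 Å at the product end of the path. The blind forecast of 2.25 Å for C4-C8 at the transition state came out 0.19 Å too short.

How far have the two bonds come? A word on terms: by bond order is meant the Wiberg bond order in the IAO basis, by charge the IAO charge, at B3LYP-D3(BJ)/def2-SVP. In the computed structure, O3-C6 has covered 54% of the way to its product bond order at the transition state, while C4-C8 has covered 27% of the way to its product bond order. The forecaster expected both bonds to be roughly midway, but C4-C8 has come less far than that. Put both on one scale and on average the two forming and breaking bonds stand at 41% of their change in bond order. As to where the saddle point lies, the blind forecast that the transition state would be central holds: the saddle point is central.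

What remains is the height of the climb. The convention comes before the number: what follows is electronic energy at ωB97M-V/def2-TZVP on geometries from B3LYP-D3(BJ)/def2-SVP in the gas phase wherever nothing else is named, with each barrier counted from the reactant at its lowest located minimum. Going from reactant to ketone gives a reaction energy in electronic energy between the separate, relaxed molecules of the two sides at ωB97M-V/def2-TZVP//B3LYP-D3(BJ)/def2-SVP in the gas phase that comes to -19.5 kcal/mol. To get there, the molecule has to pass a barrier of 32.2 kcal/mol in electronic energy above the reactant at its lowest located minimum at ωB97M-V/def2-TZVP//B3LYP-D3(BJ)/def2-SVP in the gas phase. Set against that number, the blind forecast of 28.5 kcal/mol for the barrier in electronic energy above the reactant at its lowest located minimum at ωB97M-V/def2-TZVP//B3LYP-D3(BJ)/def2-SVP in the gas phase came out 3.7 kcal/mol too low.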